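We begin at the metal, with the groups that sit next to it: `CCc1c([C:5](CC)=[O:2])nnc2ccnn12.[RuH2:3]<-1<-2(<-[C-]#[O+])<-[NH:4](CC[P]2(c2ccccc2)c2ccccc2)CC[P]1(c1ccccc1)c1ccccc1>>CCc1c([C@@H:5](CC)[O-:2])nnc2ccnn12.[RuH+:3]<-1<-2(<-[C-]#[O+])<-[P](CC[NH:4]1CC[P]2(c1ccccc1)c1ccccc1)(c1ccccc1)c1ccccc1`. In the starting complex Ru3 carries carbon monoxide and an amine pincer with two diphenylphosphino arms. Arrows in the drawing mark ligands that give both electrons of the bond. Ru3 also carries hydrides, H3 among them, and N4 carries H4, which puts a metal hydride and an amine hydrogen on one complex. The other partner is a ketone, with O2 on C5, an ethyl group on C5 and a fused ring system rich in nitrogen on its other side, and the ring carbon beside the one bearing C5 carries a second ethyl group. OrbMol v2 (a neural network potential) yielded both geometries and energies. The two molecules lie together as a single complex at the start. The change drawn is a hydride transfer from ruthenium to a carbonyl carbon, which gives an ion pair. As drawn, C5-H3 forms, and Ru3-H3 breaks.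

The forecaster was given the drawing, the kind of step, the method and a note on the starting form, and no number. The forecaster judged the metal a very strong hydride donor, electron-rich with a second hydride opposite H3, the phosphine arms and a neutral amine, and with only carbon monoxide withdrawing density. It reasoned that the electron-poor fused ring activated C5 and helped carry the growing negative charge, while the ethyl groups added some crowding and twisted the carbonyl out of conjugation. It expected H4 to hydrogen-bond to O2 and tighten as the alkoxide formed, the main stabilisation on offer in the gas phase, with the proton staying on nitrogen in a contact ion pair. It judged that the metal was left with an open site opposite the remaining hydride, partly eased by the pincer's geometry. It expected a low barrier, as little beyond hydride motion and carbonyl polarisation was required. It reasoned that the step ran modestly uphill, a strong carbon-hydrogen bond and a tight ion pair nearly offsetting the lost metal-hydride bond and the charge separation. It expected the top of the step to come somewhat late, with C5-H3 still long and Ru3-H3 stretched only modestly.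

Now we turn to the calculation. OrbMol v2 imitates ωB97M-V/def2-TZVPD, and a small network taught at that level on like steps corrected the electronic energies. With that in hand we write the energies on the board. Barriers count from the first minimum, as gas-phase electronic energy. We read off an activation barrier of 9.5 kcal/mol. Just one starting arrangement and conformer of the partners was followed. The second minimum sits 1.5 kcal/mol above the first, which leaves a barrier that comes to 8.0 kcal/mol for the way back. The electronic energies contain no zero-point energy, while a hydrogen moves in this step. We hold these energies against the forecast: on the barrier the forecaster named 10.0 kcal/mol, which is 0.5 kcal/mol too high, and on end minus start the forecaster named 5.0 kcal/mol, which is 3.5 kcal/mol too high.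

Next we draw the moving hydrogen in transit. How far along is H3? C5-H3 is 1.61 Å at the top, and Ru3-H3 is 1.76 Å at the top. The angle Ru3-H3-C5 is 147° at the top, and O2-C5 is 1.25 Å at the top. For C5-H3 in the transition structure the guess stood at 1.60 Å, 0.01 Å too short, and the guess of 1.80 Å for Ru3-H3 in the transition structure was 0.04 Å too long. What is the amine doing meanwhile? At the top O2···H4 stands at 2.04 Å, and N4-H4 is 1.03 Å at the top. The angle N4-H4-O2 is 143° at the top, and Ru3-N4 reads 2.18 Å at the top. And where do the partners end up? At the end H3 still bridges to Ru3, though the drawing shows no bond. H4 stays on N4, and at the end it holds O2 in an ion pair, and its own move was not followed. No bond lengths are given for the start and the end, as too few were checked.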